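How high is the barrier for this step, and how close can somebody get from the structures alone?

Let us start with what the forecaster had. It could see the structures, the bonds that change, the level, the medium and what was asked, and it could see no number of the calculation. The step as drawn is `[C-:7]#[O+:2].C/N=[CH:4]\[N:9](C)O>>C/N=[CH:4]\[C:7](=[O:2])[N:9](C)O`. Here partner A is `[C-:7]#[O+:2]`, which bears O2 and C7, and partner B is `C/N=[CH:4]\[N:9](C)O`, which bears C4 and N9. In partner B, C4 carries the imine nitrogen, and N9 carries a methyl group and a hydroxyl group. In the product, C7 is bonded to C4, N9 and O2, and the N9-C4 bond is lost.

The forecaster pictured C7 sliding between C4 and N9, with the three atoms passing through a triangular arrangement. It reasoned that partner A would be a poor partner for such a three-centre step, because neither of its two interactions would be strong at the outset. The forecaster thought that conjugation from the imine nitrogen would strengthen the bond to be broken. It also thought that the hydroxyl group would make that bond somewhat more willing to break. The forecaster argued that this strong bond would have to be largely severed before the two new bonds to C7 brought much stabilisation. The forecaster reasoned that this cost would set the height of the barrier. At the top of the climb, the new C7-C4 bond was expected to be partly formed. N9-C4 was expected to be stretched well beyond its normal length and still uncut. The forecaster concluded that the geometry would lie roughly midway between the separated molecules and the product.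

Now to the calculation, which locates a saddle point with a single imaginary frequency of 563i cm-1, and along the path the bonds change in one stage. Take the new carbon-carbon bond: the path closes with a C7-C4 distance of 1.50 Å at the product end of the path, and the saddle point has a C7-C4 distance of 1.88 Å at the transition state. The forecast of 1.95 Å for C7-C4 is 0.07 Å longer than the calculated value and counts as a hit. The bond that breaks starts from an N9-C4 distance of 1.40 Å at the reactant end of the path and stands at an N9-C4 distance of 1.78 Å at the transition state. The forecast of 1.75 Å for N9-C4 is 0.03 Å shorter than the calculated value and counts as a hit. The new bond to nitrogen shows an N9-C7 distance of 1.54 Å, and the path closes with an N9-C7 distance of 1.36 Å at the product end of the path.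

Next comes the climb itself. The level is ωB97M-V/def2-TZVP//B3LYP-D3(BJ)/def2-SVP in the gas phase and the energies are given in electronic energy, unless something else is named; a barrier is counted from the separated molecules. The two partners pay unequally for their shapes at the saddle point: the electronic distortion energy of partner B at B3LYP-D3(BJ)/def2-SVP in the gas phase, 38.5 kcal/mol, is larger than that of partner A, 8.4 kcal/mol. Once distorted, they have an electronic interaction energy of 2.8 kcal/mol between the two distorted partners at the transition state at B3LYP-D3(BJ)/def2-SVP in the gas phase. An opening figure for the height is a barrier in electronic energy above the separated molecules at B3LYP-D3(BJ)/def2-SVP in the gas phase that comes to 49.8 kcal/mol. The figure that counts here is a barrier in electronic energy above the separated molecules at ωB97M-V/def2-TZVP//B3LYP-D3(BJ)/def2-SVP in the gas phase that comes to 60.0 kcal/mol. The blind forecast of 48.0 kcal/mol for the barrier in electronic energy above the separated molecules at ωB97M-V/def2-TZVP//B3LYP-D3(BJ)/def2-SVP in the gas phase lies 12.0 kcal/mol under the calculated value.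

What remains is the look of the transition state. By bond order is meant the Wiberg bond order in the IAO basis, by charge the IAO charge, at B3LYP-D3(BJ)/def2-SVP. On the orbitals, the gap from the HOMO of partner B to the LUMO of partner A at B3LYP-D3(BJ)/def2-SVP, 5.3 eV, is smaller than the gap from the HOMO of partner A to the LUMO of partner B at B3LYP-D3(BJ)/def2-SVP, 10.6 eV. As for the charge, partner B has given up 0.31 e of charge at the transition state, and partner A has taken up 0.31 e of charge at the transition state. The transition state carries a C7-C4 bond order of 0.45 at the transition state, an N9-C7 bond order of 0.85 and an N9-C4 bond order of 0.51. Along the path N9-C4 and C7-C4 change together. The three forming and breaking bonds have made 55% of their change in bond order on average at the transition state. The blind forecast that the transition state would be central holds: the transition state is central.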